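Which bonds change in the step below, and how high is its barrier? The reactant `C=CCOc1ccccc1C(C)=O` is a benzene ring carrying an allyloxy group and, on the neighbouring ring carbon, an acetyl group; the whole reaction reads `CC(=O)c1[c:3]([O:11][CH2:2][CH:8]=[CH2:9])[cH:1][cH:5][cH:7][cH:4]1>>CC(=O)C1=[CH:4][CH:7]=[CH:5][C@H:1]([CH2:9][CH:8]=[CH2:2])[C:3]1=[O:11]`. The step drawn here, read from left to right, is a Claisen-type [3,3]-sigmatropic rearrangement of an allyl vinyl or allyl aryl ether, sulfide or amine. In the labelled drawing, O11 sits on ring carbon C3 and links it to the allyl chain through the methylene carbon C2; C2 is joined to C8, and C8 is double-bonded to the terminal methylene carbon C9. C3 has two ring neighbours: C1, which bears a hydrogen, and the unlabelled carbon that bears the acetyl group. The new bond C1-C9 forms, and O11-C2 breaks. C3-O11 rises to a double bond, C2-C8 rises to a double bond, and C8-C9 drops to a single bond. Around the ring, C1-C3 and C1-C5 drop to single bonds, C5-C7 rises to a double bond, and C7-C4 drops to a single bond. The product `[CH2:2]=[CH:8][CH2:9][C@H:1]1[CH:5]=[CH:7][CH:4]=C(C(C)=O)[C:3]1=[O:11]` has a ketone at C3 and a tetrahedral C1 bearing a hydrogen and the allyl chain through C9, whose other end, C2, is now the terminal methylene carbon. Measured from the reactant at its lowest located minimum, the two barriers share one level, B3LYP-D3(BJ)/def2-SVP in the gas phase, which also gave geometries and harmonic frequencies; in this class one molecule passes through the saddle point. Zero-point energy is what a molecule's vibrations keep at absolute zero; a barrier takes in its change from starting point to saddle point. With zero-point energy the barrier of this step reads 30.8 kcal/mol, in electronic energy 32.4 kcal/mol: they differ by the correction, -1.6 kcal/mol. In the 2,211 steps counted for this class the median correction is -1.4 kcal/mol, four in five from -1.8 kcal/mol to -0.9 kcal/mol; this step's correction lies inside that range. For a further step of the class: its electronic barrier less 1.4 kcal/mol, margin 0.5 kcal/mol: enough in at least four of five counted steps. On this step the rule predicts 31.0 kcal/mol, the calculation finds 30.8 kcal/mol, 0.2 kcal/mol away, inside the margin.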